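In `C[C@@:1]12OC[C@@H:2]1[CH2:6]2>>C[C:1]1=[CH:6][CH2:2]CO1`, the reactant carries a methyl group and the ring oxygen on C1, a methylene group that leads on to that oxygen and one hydrogen on C2, and H6 with one further hydrogen on C6. In this step, as in every member of its class, a carbon-hydrogen bond forms, a carbon-carbon bond breaks, a carbon-hydrogen bond breaks and a carbon-carbon single bond becomes a double bond; the members are steps that start from one molecule, all from two public data sets and recomputed here. Membership goes by the changing bonds and by which of them share an atom, not by what else the molecule bears; the largest member has 10 non-hydrogen atoms.

Reactant and product are isomers, and neither bears a formal charge. The reactant is a bicyclic molecule. C1, C2 and C6 make up a three-membered ring of carbon atoms, and C1, C2, the methylene carbon and the oxygen make up a four-membered ring. The edge shared by these two rings is C1-C2, and C6 is the one-atom bridge across it. C1 bears no hydrogen. C1 and C2 are the two stereocentres of the drawing. In this step C1-C2 breaks, C6-H6 breaks, C2-H6 forms, and C1-C6 rises to a double bond. At the saddle point the reacting atoms form a ring of four atoms. New in the product is a single five-membered ring built from C1, C6, C2, the methylene carbon and the oxygen. In it C1 is a doubly bonded carbon carrying the methyl group and the oxygen, C6 bears one hydrogen, and C2 is a methylene carbon that holds the former H6. The product has no stereocentre.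

In this class one molecule passes through the saddle point; its barriers here are measured from the minimum at the reactant end of the path, at B3LYP-D3(BJ)/def2-SVP, on that level's own geometries and harmonic frequencies, the gas ideal at 1 atm, 298.15 K. From electronic to Gibbs free energy a barrier adds three changes: zero-point energy, thermal enthalpy, and entropy times minus the temperature. The electronic barrier of this step, 67.4 kcal/mol, becomes 64.2 kcal/mol in free energy: the correction amounts to -3.2 kcal/mol. A lone molecule gives up neither its translation nor much of its rotation on the way up, so the entropy term stays small: -0.1 kcal/mol. 270 steps counted for the class: a median correction of -3.1 kcal/mol, four in five between -6.1 kcal/mol and -2.0 kcal/mol; this step's correction lies inside that range. An estimate for a further step of the class: its electronic barrier with 3.1 kcal/mol taken off, give or take 3.0 kcal/mol; at least four counted steps in five bear that out. The rule's answer for this step is 64.3 kcal/mol, the calculated barrier 64.2 kcal/mol; they part by 0.1 kcal/mol: inside the margin.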